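Take the drawn structures and nothing else: `CCOC(=O)c1c(C)nn2c(=O)n(-c3ccc(Cl)c(C(F)(F)F)c3)[n:6]nc12.CNC(=O)[CH2:3][Cl:7]>>CCOC(=O)c1c(C)nn2c(=O)n(-c3ccc(Cl)c(C(F)(F)F)c3)[n+:6]([CH2:3]C(=O)NC)nc12.[Cl-:7]`. What sits on the reacting atoms? C3 in the chloroacetamide is a methylene carbon bearing Cl7 and the amide carbonyl group. N6 in the substrate is a ring nitrogen flanked by two other ring nitrogens. One of these carries the aryl group with its chloro and trifluoromethyl substituents.

What has to change? N6-C3 forms and C3-Cl7 breaks. The right-hand side shows a cationic ring and a chloride ion. As drawn, the step is a substitution of halide by the ring nitrogen of a pyridine-type heteroarene.

What should this cost? The forecaster reasoned that N6 would be a poor nucleophile because its aryl neighbour and the ring carbonyl would draw electron density away. The forecaster argued that two neutral partners giving a cation and a chloride ion would separate charge at a cost. It thought the adjacent amide carbonyl should help by stabilising the transition state. It thought the amide hydrogen might lean toward the departing chloride and ease the cost. The geometry was expected to be late. The forecaster judged that C3-Cl7 would be stretched well beyond its normal length with chloride nearly expelled as an ion. It reasoned that N6-C3 would be fairly advanced but somewhat longer than a finished bond because the nucleophile would be weak.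

None of that is a measurement, so what do the structures themselves say? Two reference values frame the question: C3-Cl7 measuring 1.79 Å at the path's start and N6-C3 measuring 1.47 Å at the product end. The optimised saddle point has an N6-C3 separation of 1.86 Å and C3-Cl7 at 2.51 Å at the transition state, with an angle N6-C3-Cl7 of 163° at the transition state. For the forming bond, the blind forecast of 1.93 Å for N6-C3 at the saddle ended up 0.07 Å too long. The forecast of 2.42 Å for C3-Cl7 lay 0.09 Å too short.

Can lengths alone say how much bonding remains there? The charges and the Wiberg bond orders are from GFN2-xTB. The same structure carries an N6-C3 bond order of 0.48 at the saddle point and a C3-Cl7 bond order of 0.37.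

One question is left: how high is the climb? The scale is gas-phase electronic energy, from the partners' complex, except where stated. A neural network potential named OrbMol v2 produced the energies and coordinates. For this step the computation shows a barrier that comes to 49.7 kcal/mol. The blind guess of 36.0 kcal/mol for the barrier lay 13.7 kcal/mol too low. The barrier rests on one initial conformer. The potential was built to copy ωB97M-V in def2-TZVPD.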